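The step to think through: `c1cc(OC)c(F)cc1CO[c:6]1c(cc2OC(C)(C)CC([c:9]2[cH:1]1)=O)OCc1ccc(c(c1)F)OC.[CH3:2]>>c1c(cc(F)c(c1)OC)COC1=CC2OC(C)(CC([C:9]=2[C@H:1]([CH3:2])[C:6]1OCc1cc(c(OC)cc1)F)=O)C`.

The forecaster thought of the cost to the ring. It reasoned that a methyl radical adding at C1 would take the ring out of its aromatic state and leave a radical spread over the ring. It thought the new sigma bond would repay only part of that loss early on.

What would the groups around C1 do to that cost? The forecaster reasoned from plain benzene as its reference and expected the substituents to lower the barrier somewhat. It expected the spin of the product to sit on C6, on C9 and on the ring carbon para to C1. It reasoned that the ketone carbonyl on C9 could spread that spin, and that this would be the main stabilization. It expected a lesser donor help from the oxygen on C6. It argued that a slightly nucleophilic methyl radical should suit a position beside the acyl group, and that the alkoxy groups should offset this a little.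

And the forming bond? The forecaster reasoned that a clearly energy-releasing step should have an early transition state. It expected C1-C2 to be long there compared with the final sigma bond. It thought the slight stabilization would keep that bond at the length it assumed for methyl additions, or marginally longer.

What does the drawing itself say? C1 carries a hydrogen and lies between C9 and C6. C9 carries the ketone carbon of the fused ring, and C6 carries an ether oxygen. C1-C2 forms, and no bond breaks. C1-C6 falls to a single bond. C9-C1 falls to a single bond too. What happens here is an attack of a small carbon radical on a ring carbon of a six-membered aromatic ring.

Now to the calculation: barriers count from the separate molecules, as gas-phase electronic energy. Both energies and geometries were taken from OrbMol v2, which is a neural network potential.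

How high is the climb? The calculation shows a 4.6 kcal/mol barrier. The blind guess of 7.5 kcal/mol for the barrier turned out 2.9 kcal/mol too high. The barrier is that of a single initial conformer.

What does the whole step release? Across it stands a -23.2 kcal/mol reaction energy, between the isolated, relaxed molecules of both sides.

How do the ring bonds around C1 respond? One pair of values shows C1-C6 at 1.37 Å at the path's reactant end and C9-C1 measuring 1.40 Å at the path's reactant end. Next come C1-C6 measuring 1.40 Å at the transition state and C9-C1 measuring 1.42 Å in the transition structure. Then come C1-C6 measuring 1.50 Å at the product end of the path and C9-C1 measuring 1.50 Å at the product end of the path.

That leaves the new bond, with C1-C2 measuring 1.55 Å at the product end of the path. Against it stands C1-C2 measuring 2.22 Å in the transition state. The guess of 2.31 Å for C1-C2 turned out 0.09 Å too long. The potential aims to copy ωB97M-V in def2-TZVPD. A fit to DFT on steps of this kind raised the energy of the separated reactants by four tenths of a kcal/mol.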